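The reactant `C[c:6]1[nH][c:7](=O)[cH:2]n[cH:5]1` is a six-membered ring holding two nitrogen atoms. C6 bears the methyl group and is bonded to the ring nitrogen that carries a hydrogen; that same nitrogen is bonded to C7, the carbonyl carbon. C7 is bonded in turn to C2, which carries one hydrogen and is joined to the second ring nitrogen, and that nitrogen is joined to C5, which closes the ring to C6. In the product `C[C:6]1([CH:5]2N=[CH:2]2)N[C:7]1=O` there are two small rings in place of the one. C7-C6 forms, which gives a three-membered ring of C6, the nitrogen with its hydrogen, C7 and nothing else but the new bond. C2-C5 forms, which gives a three-membered ring of C5, C2 and the second nitrogen. C7-C2 breaks. The four reacting carbon atoms make up a ring of four atoms at the saddle point, and C6 holds four single bonds in the product.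

From the structures the forecaster expected a product side that costs a great deal of energy, because the flat six-membered ring would be given up for two small rings at once. It reasoned that the methyl group on C6 could do little against that cost. The forecaster held that the nitrogen between C6 and C7 would act as a hinge for the carbonyl carbon, and it thought that such a bridged arrangement would itself be costly. On geometry, the forecaster argued that C2 would need its new neighbour C5 as it gives up C7. It reasoned that the carbonyl carbon should be held back at C6 because it would still be letting go of C2. The closure of the three-membered ring by C2-C5 was therefore expected to be the more advanced of the two new bonds.

What do the distances at the saddle point say? The calculation gives 1.62 Å for C7-C6 and 1.82 Å for C2-C5 and 2.18 Å for C7-C2 at the transition state. For the bond that closes the three-membered ring holding the carbonyl carbon, the forecast of 2.10 Å for C7-C6 came out 0.48 Å too long. For the bond that closes the other three-membered ring, the forecast of 1.95 Å for C2-C5 came out 0.13 Å too long, which counts as a hit.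

Distances alone do not say how far a bond has come, and a second measure is needed: by bond order is meant the Wiberg bond order in the IAO basis, by charge the IAO charge, at B3LYP-D3(BJ)/def2-SVP on the data set's geometries. On the two new bonds, the calculation finds that C7-C6 has made 69% of its change in bond order at the transition state, and C2-C5 has made 44% of its change in bond order. For the bond that is given up, C7-C2 has made 70% of its change in bond order. On which of the new bonds is further along: the blind forecast that C2-C5 would be further along than C7-C6 at the transition state does not hold: C7-C6 is further along than C2-C5 at the transition state. The bond between C6 and C5, drawn as part of the ring in the reactant and single in the product, shows a C6-C5 bond order of 1.15 at the transition state. As to where the saddle point stands between the two sides, the calculation finds that this is a late transition state.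

The energies come next, and their convention has to be fixed: barriers are counted from the reactant as the data set optimised it on its own; unless something else is named they are given in electronic energy, in the gas phase, at B3LYP-D3/TZVP. The energies are the RGD1 data set's own, at B3LYP-D3/TZVP; the set assigned the saddle point to this reaction with a trained classifier and reports no path followed from it at a DFT level; bond orders and charges are ours, at B3LYP-D3(BJ)/def2-SVP on the data set's geometries. That statement also marks what is shown about the assignment of this saddle point to this reaction. For the forward step the calculation gives a 139.5 kcal/mol barrier in electronic energy at B3LYP-D3/TZVP in the gas phase (above the reactant as the data set optimised it on its own). On the height, the blind forecast of 90.0 kcal/mol for the barrier in electronic energy at B3LYP-D3/TZVP in the gas phase (above the reactant as the data set optimised it on its own) came out 49.5 kcal/mol too low. Comparing the two sides, the calculation gives a reaction energy of 83.9 kcal/mol in electronic energy at B3LYP-D3/TZVP in the gas phase (between the molecules of the two sides, each as the data set optimised it on its own). For the way back, from the bicyclic product to the six-membered ring, it gives a reverse barrier of 55.6 kcal/mol in electronic energy at B3LYP-D3/TZVP in the gas phase (above the product as the data set optimised it on its own).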